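The reactant is a vinyl ether whose oxygen carries a methylene group, and that methylene is bonded to an alkyne capped by a nitro group. The product is an allene that bears the nitro group and a side chain ending in an aldehyde.

`O=[N+]([O-])[C:3]#[C:5][CH2:9][O:4][CH:8]=[CH2:6]>>O=[N+]([O-])[C:3]([CH2:6][CH:8]=[O:4])=[C:5]=[CH2:9]`

In the drawing one bond forms, C6-C3, and one bond breaks, O4-C9. At the transition state the reacting atoms form a ring of six atoms.

Reactant end of the path, transition state, product end: in that order, the labelled atoms' IAO charges, at B3LYP-D3(BJ)/def2-SVP, in e: C6 -0.39, -0.33, -0.30; C8 0.07, 0.13, 0.27; O4 -0.32, -0.30, -0.36; C9 -0.05, -0.06, -0.28; C5 0.01, -0.12, 0.07; C3 0.00, -0.01, 0.00.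

C5 is the alkyne carbon next to the methylene group, and in the product it is the central carbon of the allene. In the calculation, at the transition state C5 is more negative than at the reactant end of the path, by 0.13 e, and than at the product end, by 0.19 e.

Once more in the order reactant end of the path, transition state, product end, the bonds that change have these Wiberg orders (IAO basis, at B3LYP-D3(BJ)/def2-SVP): C6-C3 0.00, 0.35, 1.00; O4-C9 0.95, 0.84, 0.00; C8-O4 1.06, 1.22, 1.95; C9-C5 1.05, 1.12, 2.00; C6-C8 1.88, 1.54, 0.97; C5-C3 2.71, 2.31, 1.81.

C6-C3 joins the terminal vinyl carbon to the alkyne carbon that carries the nitro group, and O4-C9 is the bond from the ether oxygen to the methylene carbon. Along the computed path, of the bonds that form or break, C6-C3, which forms, has come furthest at the transition state, 35% of its change in bond order, and O4-C9, which breaks, least, 12%.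

Two of the changing bonds end at C5, one to the methylene carbon and one to the nitro-bearing carbon.

Added up over the changing bonds that end at one atom, the Wiberg orders at the reactant end of the path, at the transition state and at the product end come to: C5 (C9-C5 and C5-C3): 3.76, 3.43, 3.81, lowest at the transition state.

Of every 100 labelled atoms, in the steps computed for this set as this one was, that have two or more changing bonds and are more negative at the transition state than at either end of the path, the sum of these bonds' orders is lowest at the transition state, by 0.10 or more against both ends, in 95, neither lowest nor highest by that much in 5, and highest in 0; C5 is one of the 95 with the lowest sum at the transition state.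

For the passage from the vinyl ether to the allenyl aldehyde the calculation gives a barrier in electronic energy above the reactant at its lowest located minimum at ωB97M-V/def2-TZVP//B3LYP-D3(BJ)/def2-SVP in the gas phase that comes to 24.7 kcal/mol.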